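`C[C@H:7]1CN[C:3](=O)[O:2]1`

The bonds to be made and broken, C3-H7, C7-H7 and C3-O2, are those of `C[C@H:7]1CN[C:3](=O)[O:2]1>>C[C:7](CN[CH:3]=O)=[O:2]`. In this step a carbon-hydrogen bond forms, a carbon-hydrogen bond breaks, a carbon-oxygen bond breaks and a carbon-oxygen single bond becomes a double bond; the steps of its class, steps that start from one molecule, taken from two public data sets and computed anew, all share this pattern of bonds between the same elements. For the class it counts which bonds change and which of them share an atom, nothing else in the molecule; no member has more than 9 non-hydrogen atoms. The reactant is a cyclic carbamate with a ring of five atoms: O2, C3, the ring nitrogen, a methylene carbon and C7. C3 is the carbonyl carbon of the ring, bonded to its exocyclic oxygen, to O2 and to the ring nitrogen, which carries a hydrogen. C7 is a stereocentre, and its four substituents are a methyl group, the ring methylene, O2 and H7. In this one step H7 passes from C7 to C3: C3-H7 forms and C7-H7 breaks. C3-O2 breaks in the same step, and the ring opens. C7-O2 rises to a double bond. At the saddle point the reacting atoms H7, C3, O2 and C7 form a ring of four atoms. The product is an open-chain molecule that is both a ketone and a formamide: O2 is now the ketone oxygen on C7, and C3 is a formyl carbon bearing the former H7. Geometries from B3LYP-D3(BJ)/def2-SVP; on them electronic energies in the gas phase, barriers from the minimum at the reactant end of the path. This step's barrier is 88.8 kcal/mol at B3LYP-D3(BJ)/def2-SVP and 90.1 kcal/mol at ωB97M-V/def2-TZVP: it moves by +1.3 kcal/mol. The class's own record, 64 steps computed alike: a median move of +2.5 kcal/mol, eight of ten from +1.3 kcal/mol to +4.9 kcal/mol: this step lies at the lower edge of that span. What carries over to a next step computed alike is the barrier at B3LYP-D3(BJ)/def2-SVP plus the class's median, with an allowance of 2.4 kcal/mol, as an estimate of the barrier at ωB97M-V/def2-TZVP: eight of ten or more of the counted steps lay inside. Left as it stands, this step's 88.8 kcal/mol at B3LYP-D3(BJ)/def2-SVP lies 1.3 kcal/mol from its barrier at ωB97M-V/def2-TZVP; with the median added the sum reads 91.3 kcal/mol and misses by 1.2 kcal/mol: within the allowance. This step is one of the 64 steps counted.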